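What do these two molecules carry at their reacting atoms, and which bonds are new in the product?

Start with the drawing and with the groups on the four carbons that react: `C/[N+:5]([CH2-:1])=[CH:7]\C#N.CC(=O)N[CH:6]=[CH2:2]>>CC(=O)N[C@H:6]1[CH2:1][N:5](C)[C@@H:7](C#N)[CH2:2]1`.

The step drawn here, read from left to right, is a 1,3-dipolar cycloaddition of an azomethine ylide to an alkene.

In the ylide, C1 is a methylene end with a formal negative charge, bonded to N5. N5 bears a formal positive charge and a methyl group, and it is doubly bonded to C7. C7 carries one hydrogen and a cyano group. The alkene is an acetamide whose nitrogen stands on C6. C6 also carries one hydrogen and is doubly bonded to C2, a terminal methylene carbon. The product is one neutral molecule with a five-membered ring of four carbons and one nitrogen. Two bonds are new on the product side. C7-C2 joins the cyano-bearing carbon of the ylide to the methylene end of the alkene, and C1-C6 joins the methylene end of the ylide to the carbon that bears the acetamido group. C2-C6 drops to a single bond, and the carbon-nitrogen double bond of the ylide is drawn single in the product. C6 and C7 are each drawn as stereocentres with a defined configuration.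

A reaction energy is the difference between the separate, relaxed molecules of the two sides; both levels are run on one set of geometries, from B3LYP-D3(BJ)/def2-SVP; the comparison is of electronic energies in the gas phase.

This step's reaction energy is -47.2 kcal/mol at B3LYP/def2-SVP and -55.0 kcal/mol at B3LYP-D3(BJ)/def2-SVP; the shift is -7.8 kcal/mol.

Among the 449 steps counted for this class, the median shift is -8.0 kcal/mol and eight of ten fall between -9.3 kcal/mol and -6.5 kcal/mol; among those counted, this step lies inside that span.

Given a further step of the class, take 8.0 kcal/mol off its reaction energy at B3LYP/def2-SVP to estimate the one at B3LYP-D3(BJ)/def2-SVP; 1.5 kcal/mol is the margin (how far that span reaches from its median); such a margin covers the move from one level to the other and says nothing of the error left at the second.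

On this step: -47.2 kcal/mol less 8.0 kcal/mol gives -55.2 kcal/mol, against -55.0 kcal/mol at B3LYP-D3(BJ)/def2-SVP, 0.2 kcal/mol away, inside the margin. With the geometries unchanged, a better level, ωB97M-V/def2-TZVP, gives this step a reaction energy of -63.2 kcal/mol.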